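Which bonds are new in this step, which are gone, and how does the step stand within its class? On the left of `C[C:5]#[N+:4][O-:7].C/[N:9]=[CH:1]/CC(F)(F)F>>C[C:5]1=[N:4][O:7][C@@H:1](CC(F)(F)F)[N:9]1C`, a methyl group sits on C5 and another on N9, while C1 carries one hydrogen and a methylene group that ends in the trifluoromethyl group. The step drawn here, read from left to right, is a 1,3-dipolar cycloaddition of a nitrile oxide to an imine. The nitrile oxide `C[C:5]#[N+:4][O-:7]` has C5 triply bonded to N4, which carries a positive formal charge and is singly bonded to O7, which carries a negative one. The imine `C/[N:9]=[CH:1]/CC(F)(F)F` has a double bond between N9 and C1. The product `C[C:5]1=[N:4][O:7][C@@H:1](CC(F)(F)F)[N:9]1C` is a ring of five atoms, read round as C5, N4, O7, C1 and N9, with N4 and O7 free of formal charge. Two bonds are new on the product side. C5-N9 forms between the nitrile carbon and the imine nitrogen, and O7-C1 forms between the oxide oxygen and the imine carbon. Of the multiple bonds on the left, C5-N4 is drawn double in the ring, and N9-C1 drops to a single bond. N9 has three carbon neighbours in the product: its methyl group, C1 and C5. C1 is a stereocentre in the product, drawn with one defined configuration. All energies are electronic energies in the gas phase; one set of geometries, optimised at B3LYP-D3(BJ)/def2-SVP, serves both levels; each reaction energy is taken between the separate, relaxed molecules of the two sides. At B3LYP-D3(BJ)/def2-SVP this step's reaction energy is -41.1 kcal/mol; at B3LYP-D3(BJ)/def2-TZVP it is -35.3 kcal/mol: a shift of +5.8 kcal/mol. For this class (74 counted steps), the median shift is +5.4 kcal/mol, with eight of ten between +4.2 kcal/mol and +6.8 kcal/mol; among those counted, this step lies inside that span. For a further step in this class, add 5.4 kcal/mol to its reaction energy at B3LYP-D3(BJ)/def2-SVP to estimate the one at B3LYP-D3(BJ)/def2-TZVP, with a margin of 1.4 kcal/mol, that span's farthest reach from its median; the margin tells how well the one level can stand in for the other in this class, not how accurate either is. This step by the rule: -41.1 kcal/mol plus 5.4 kcal/mol comes to -35.7 kcal/mol, against -35.3 kcal/mol at B3LYP-D3(BJ)/def2-TZVP; the difference, 0.4 kcal/mol, is inside the margin. B3LYP-D3(BJ)/def2-TZVP puts this step's reaction energy too high: on the same geometries ωB97M-V/def2-TZVP gives -45.5 kcal/mol.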